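Start with what is drawn. In `CNC(=O)[CH2:9]/[CH:4]=[CH:7]\[CH:2]=[CH2:6]` the carbon C9 sits between the methylamide carbonyl and a diene that runs C4, C7, C2 and ends in the methylene C6. C9 carries the hydrogen H9. In the product `CNC(=O)/[CH:9]=[CH:4]/[CH:7]=[CH:2]\[CH3:6]` that hydrogen is on C6, now a methyl group. H9-C9 breaks and H9-C6 forms. C9-C4 rises to a double bond and C7-C2 rises to a double bond, while C4-C7 drops to a single bond and C2-C6 drops to a single bond. The carbonyl, apart from the diene at the start, ends up next to the C9-C4 double bond.

The forecaster reasoned that the amide should weaken the bond from C9 to the moving hydrogen. It expected the barrier to come in somewhat under that of a plain hydrocarbon of the same type. For the reaction energy, the forecaster argued that the product should profit from conjugation of the carbonyl with both double bonds and from an internal double bond bearing a methyl group. It thought that the cis arrangement at the methyl end would take back part of that gain.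

Before any energy, the convention: the level is ωB97M-V/def2-TZVP//B3LYP-D3(BJ)/def2-SVP in the gas phase and the energies are given in electronic energy, unless something else is named; a barrier is counted from the reactant at its lowest located minimum. For the saddle point with the amide carbonyl s-trans to the forming C9-C4 double bond, the calculation finds a barrier in electronic energy above the reactant at its lowest located minimum at ωB97M-V/def2-TZVP//B3LYP-D3(BJ)/def2-SVP in the gas phase that comes to 37.8 kcal/mol. On the height of the climb, the blind forecast of 33.0 kcal/mol for the barrier in electronic energy above the reactant at its lowest located minimum at ωB97M-V/def2-TZVP//B3LYP-D3(BJ)/def2-SVP in the gas phase lies 4.8 kcal/mol under the calculated value. The two sides are separated by a -3.2 kcal/mol reaction energy in electronic energy between the separate, relaxed molecules of the two sides at ωB97M-V/def2-TZVP//B3LYP-D3(BJ)/def2-SVP in the gas phase. The blind forecast of -8.0 kcal/mol for the reaction energy in electronic energy between the separate, relaxed molecules of the two sides at ωB97M-V/def2-TZVP//B3LYP-D3(BJ)/def2-SVP in the gas phase lies 4.8 kcal/mol under the calculated value.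

That same saddle point can be quoted in other kinds of energy. With vibrations counted at their ground level, going from electronic energy to electronic energy with zero-point energy at B3LYP-D3(BJ)/def2-SVP in the gas phase lowers the barrier, counted from the reactant at its lowest located minimum, by 2.8 kcal/mol. As for the enthalpy, going from electronic energy to enthalpy at B3LYP-D3(BJ)/def2-SVP in the gas phase lowers the barrier, counted from the reactant at its lowest located minimum, by 3.5 kcal/mol. The free energy of activation is the free energy of the saddle point minus that of the reactant, the quantity that enters a rate expression. In the harmonic treatment, going from electronic energy to free energy (harmonic, 1 atm) at B3LYP-D3(BJ)/def2-SVP in the gas phase lowers the barrier, counted from the reactant at its lowest located minimum, by 1.2 kcal/mol. Handling the soft vibrations differently leaves a barrier in free energy (low modes after Grimme, 1 atm) above the reactant at its lowest located minimum at ωB97M-V/def2-TZVP//B3LYP-D3(BJ)/def2-SVP in the gas phase that comes to 35.8 kcal/mol, and the other standard state leaves a barrier in free energy (low modes after Grimme, 1 M) above the reactant at its lowest located minimum at ωB97M-V/def2-TZVP//B3LYP-D3(BJ)/def2-SVP in the gas phase that comes to 35.8 kcal/mol.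

Now the method, with the geometries kept: on the geometries optimised at B3LYP-D3(BJ)/def2-SVP, the saddle point's and those of the minima on both sides, the barrier in electronic energy above the reactant at its lowest located minimum in the gas phase comes to 33.8 kcal/mol at B3LYP-D3(BJ)/def2-SVP, 34.9 kcal/mol at B3LYP-D3(BJ)/6-31G(d), 37.2 kcal/mol at M06-2X/6-311+G(d,p) and 37.8 kcal/mol at ωB97M-V/def2-TZVP. Then comes the surrounding medium. For the polar case, going from the gas phase to the SMD (solvation model based on density) continuum model of acetonitrile at B3LYP-D3(BJ)/def2-SVP, in electronic energy, moves the barrier, counted from the reactant at its lowest located minimum, by 0.7 kcal/mol, which counts as about the same. For the hydrocarbon solvent, going from the gas phase to the SMD (solvation model based on density) continuum model of toluene at B3LYP-D3(BJ)/def2-SVP, in electronic energy, moves the barrier, counted from the reactant at its lowest located minimum, by 0.5 kcal/mol, which counts as about the same.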